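Question: which bonds change between the labelled atoms in `COC(=O)[C:6]1=[CH:9][C@@H:5]2[C:3](=O)[O:11][C@H:1]1[C:2](c1ncco1)=[CH:10]2>>COC(=O)[c:6]1[cH:9][cH:5][cH:10][c:2](-c2ncco2)[cH:1]1.O=[C:3]=[O:11]`, and what does the calculation say of its barrier?

As drawn, from left to right, this step is a retro-Diels-Alder loss of carbon dioxide from the bicyclic adduct of a 2-pyrone and an alkyne.

C5-C3 and C1-O11 have to break, and no new bond has to be made between atoms that stand apart in the reactant. These two bonds hold the lactone bridge, C3 and O11, to the bridgehead carbons C5 and C1. The reactant is a bicycle with three two-atom bridges between these bridgeheads: C6 and C9, joined by a double bond; C2 and C10, joined by a double bond; and the lactone unit, in which C3 carries a carbonyl oxygen and is bonded to the ring oxygen O11. C6 bears the methyl ester group and is bonded to C1, and C9 carries one hydrogen and is bonded to C5. C2 bears an oxazole ring, joined through the carbon between that ring's nitrogen and oxygen, and is bonded to C1, and C10 carries one hydrogen and is bonded to C5. C1 and C5 each carry one hydrogen. One product is carbon dioxide, made of C3, its carbonyl oxygen and O11, where O11-C3 rises to a double bond. The other product holds a benzene ring: C5-C9, C5-C10, C6-C1 and C1-C2, single bonds in the reactant, gain double-bond character, and C9-C6 and C10-C2, double bonds in the reactant, become ring bonds of the benzene. C1 stands in that ring between the carbons bearing the ester group and the oxazole ring, which lie meta to each other.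

Barriers are heights above the reactant at its lowest located minimum; the structures are the gas-phase ones throughout, and a solvent model is laid on them in single-point calculations; the level is B3LYP-D3(BJ)/def2-SVP throughout, and the kind of energy is electronic. This step's barrier is 15.7 kcal/mol in the gas phase and 15.9 kcal/mol in a conductor-like polarizable continuum model of acetonitrile: the change of medium shifts the barrier by +0.2 kcal/mol. Among the steps counted for the class, 367 in all, the shift of the barrier has -1.0 kcal/mol as its median and -1.8 kcal/mol to -0.2 kcal/mol as the span of eight in ten; this step, itself counted, lies above that span. When a further step of the class is taken up, its barrier in the gas phase less 1.0 kcal/mol stands for the one in the conductor-like model of acetonitrile; the margin on that is 0.8 kcal/mol, the span's greatest distance from the median; the margin speaks of the shift alone and leaves open whether the continuum model is right; at 0.8 kcal/mol the margin is over half of the median's 1.0 kcal/mol: the rule says which way the barrier shifts rather than how far. Worked through for this step, 15.7 kcal/mol less 1.0 kcal/mol equals 14.7 kcal/mol; the calculation in the conductor-like model of acetonitrile gives 15.9 kcal/mol, a distance of 1.2 kcal/mol, outside the margin; had nothing been taken off, only 0.2 kcal/mol would lie between the two: this step is served better without the rule.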